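What the forecaster could see was the reaction as drawn, `CC(C)(C)C[c:3]1[n:1][n:4][n:9](C)[n:6]1>>CC(C)(C)C[C:3]#[N+:6][N-:9]C.[N:4]#[N:1]`. It also saw the bonds that change, the level and the medium, and it saw none of the computed numbers. As drawn, from left to right, this step is a loss of dinitrogen from a 2,5-disubstituted tetrazole to a nitrile imine.

The reactant `C[n:9]1[n:4][n:1][c:3](CC(C)(C)C)[n:6]1` has a ring of five atoms, which run C3, N1, N4, N9 and N6 around the ring. A neopentyl group stands on C3 and a methyl group on N9. C3-N1 and N9-N4 break, so N1 and N4 leave as dinitrogen, `[N:4]#[N:1]`, and C3, N6 and N9 remain as the chain of `C[N-:9][N+:6]#[C:3]CC(C)(C)C`, with a positive formal charge on N6 and a negative one on N9. In that product C3-N6 is drawn as a triple bond, and N4-N1 is a triple bond in the dinitrogen.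

The forecaster judged that the two alkyl groups would matter little electronically. It reasoned that each would stabilize the new dipole only weakly. The barrier should then be the intrinsic cost of unravelling the tetrazole ring into a high-energy dipole. The forecaster expected the departing nitrogen molecule to pay back only part of that cost. The forecaster expected C3-N1 to be stretched furthest at the saddle point, because its cleavage should disturb the ring most. The weaker bond N9-N4 was expected to stretch somewhat less. The forecaster judged the fragmentation to be endothermic in electronic energy. It reasoned that both bonds would be well on the way to breaking and that the central nitrogen pair would be close to a triple bond. The transition state should therefore lie late along the path.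

The calculation locates a saddle point with a single imaginary frequency of 432i cm-1, and the path runs in one stage. The energies come next. The level is ωB97M-V/def2-TZVP//B3LYP-D3(BJ)/def2-SVP in the gas phase and the energies are given in electronic energy, unless something else is named; a barrier is counted from the minimum at the reactant end of the path. The step as a whole comes with a reaction energy of 25.5 kcal/mol in electronic energy between the minima at the two ends of the path at ωB97M-V/def2-TZVP//B3LYP-D3(BJ)/def2-SVP in the gas phase. How high is the climb to the saddle point? On the geometries optimised at B3LYP-D3(BJ)/def2-SVP, the saddle point's and those of the minima on both sides, the barrier in electronic energy above the minimum at the reactant end of the path in the gas phase comes to 43.5 kcal/mol at B3LYP-D3(BJ)/def2-SVP, 52.3 kcal/mol at PBE0-D3(BJ)/def2-SVP, 50.3 kcal/mol at ωB97X-D/6-311+G(d,p), 54.3 kcal/mol at ωB97X-D/def2-SVP and 50.3 kcal/mol at ωB97M-V/def2-TZVP. As for the height of the barrier, the blind forecast of 42.0 kcal/mol for the barrier in electronic energy above the minimum at the reactant end of the path at ωB97M-V/def2-TZVP//B3LYP-D3(BJ)/def2-SVP in the gas phase lies 8.3 kcal/mol under the calculated value.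

Two continuum models of two solvents were also applied to the path. Going from the gas phase to a conductor-like polarizable continuum model of toluene at B3LYP-D3(BJ)/def2-SVP, in electronic energy, raises the barrier, counted from the reactant at its lowest located minimum, by 1.7 kcal/mol, and going from the gas phase to a conductor-like polarizable continuum model of acetonitrile at B3LYP-D3(BJ)/def2-SVP, in electronic energy, raises the barrier, counted from the reactant at its lowest located minimum, by 3.0 kcal/mol. With the other model, going from the gas phase to the SMD (solvation model based on density) continuum model of toluene at B3LYP-D3(BJ)/def2-SVP, in electronic energy, raises the barrier, counted from the reactant at its lowest located minimum, by 2.0 kcal/mol, and going from the gas phase to the SMD (solvation model based on density) continuum model of acetonitrile at B3LYP-D3(BJ)/def2-SVP, in electronic energy, raises the barrier, counted from the reactant at its lowest located minimum, by 3.6 kcal/mol.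

The geometry of the ring comes next. The carbon-nitrogen bond that breaks shows a C3-N1 distance of 1.36 Å at the reactant end of the path and a C3-N1 distance of 1.81 Å at the transition state. For this distance, the forecast of 2.15 Å for C3-N1 is 0.34 Å longer than the calculated value. The nitrogen-nitrogen bond that breaks shows an N9-N4 distance of 1.33 Å at the reactant end of the path and an N9-N4 distance of 2.13 Å at the transition state. The forecast of 2.00 Å for N9-N4 is 0.13 Å shorter than the calculated value and counts as a hit. The guess that C3-N1 would be stretched furthest at the saddle point does not hold: N9-N4 is stretched further.

To follow the electrons, by bond order is meant the Wiberg bond order in the IAO basis, by charge the IAO charge, at B3LYP-D3(BJ)/def2-SVP. The bond order of N9-N4 at the transition state, 0.35, is smaller than that of C3-N1, 0.52. The two bonds that remain in the fragments carry a bond order of 1.90 for C3-N6 at the transition state and a bond order of 2.50 for N4-N1. The methylated nitrogen goes from N9 with a charge of 0.15 e at the reactant end of the path to N9 with a charge of -0.18 e at the transition state. The ring carbon goes from C3 with a charge of 0.18 e at the reactant end of the path to C3 with a charge of 0.10 e at the transition state. In the motion that crosses the saddle point, C3-N1 makes up 81% of the stretching of the two breaking bonds in the imaginary mode, and N9-N4 makes up 19% of the stretching of the two breaking bonds in the imaginary mode. How far have the breaking bonds come? C3-N1 has covered 62% of the way to its product bond order at the transition state, and N9-N4 has covered 73% of the way to its product bond order. On average the two breaking bonds stand at 68% of their change in bond order, alongside a synchronicity of 0.92 at the transition state. Regarding the place of the saddle point along the path, the blind forecast that the transition state would be late holds: the saddle point is late.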